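Look at the board and start with what sits on the reacting atoms. In `C[c:10]1[n:11][n:3][cH:7][n:6][n:9]1`, C10 carries a methyl group and C7 carries a hydrogen, and each of these two carbons stands between two ring nitrogens. In `CCS[CH:5]=[CH2:8]`, C5 carries the sulfur with its ethyl group, and C8 is the bare methylene end. The ring of `Cc1nncnn1` has six atoms, two of them carbons and four of them nitrogens.

Now you can write the whole step: `C[c:10]1[n:11][n:3][cH:7][n:6][n:9]1.CCS[CH:5]=[CH2:8]>>CCS[C@H:5]1[C@:10]2(C)[N:11]=[N:3][C@@H:7]([N:6]=[N:9]2)[CH2:8]1`.

As drawn, from left to right, this step is a Diels-Alder reaction of an azine with an alkene.

What must change? Read it off the drawing. Two bonds form, C10-C5 and C7-C8. C5-C8 drops to a single bond. N9-N6 and N11-N3 each rise to a double bond, and the ring bonds C10-N9, C10-N11, N3-C7 and N6-C7 each drop to a single bond. Check the connections in the drawn product for yourself: the carbon with the sulfur is joined to the carbon with the methyl group, and the methylene carbon is joined to the carbon with the hydrogen.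

What would you expect from the structures alone? The forecaster reasoned that both new bonds would form through a single transition state, and that neither a zwitterion nor a shallow intermediate would lie on the path. It argued that the sulfur would donate into the double bond and make C8 the nucleophilic end, and that C5 could carry positive character. The forecaster reasoned that C7 would be the more electrophilic carbon of the ring. It assumed that the methyl group on C10 would donate weakly and block attack there. From this pairing one would expect C7-C8 to change before C10-C5. The forecaster thought that a sulfide would donate with moderate strength, and that the methyl group would take some electrophilicity from the ring; its figure for the barrier should rest on those two points. The forecaster concluded that the transition state would be early and would come before the midpoint of the overall change. It pictured the ring as only partly distorted at that point.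

Now walk along the path, and first fix your conventions: energies are given in electronic energy at B3LYP-D3(BJ)/def2-SVP in the gas phase, unless something else is named, and a barrier is counted from the complex of the two partners. Bond orders are Wiberg bond orders in the IAO basis and charges are IAO charges.

Put your eye on the two new contacts, C10-C5 and C7-C8, at the start of the stretch. At 2% of the stretch of the path in which the bonds change the electronic energy at B3LYP-D3(BJ)/def2-SVP in the gas phase is 6.0 kcal/mol above the complex of the two partners, with C10-C5 at 2.78 Å (bond order 0.04), C7-C8 at 2.53 Å (0.07).

What do you look for next? The saddle point of the path, so where does it lie? The transition state comes at 46% of the stretch of the path in which the bonds change. The blind forecast that the transition state would be early holds: judged by how far the bond changes have come, the transition state is early.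

And how high is it? The climb comes out as a barrier of 17.9 kcal/mol in electronic energy above the complex of the two partners at B3LYP-D3(BJ)/def2-SVP in the gas phase. Beside it stands a barrier of 21.5 kcal/mol in electronic energy above the complex of the two partners at ωB97M-V/def2-TZVP//B3LYP-D3(BJ)/def2-SVP in the gas phase. Turning to the height, the blind forecast of 17.0 kcal/mol for the barrier in electronic energy above the complex of the two partners at B3LYP-D3(BJ)/def2-SVP in the gas phase was 0.9 kcal/mol too low, which counts as a hit.

Do the two bonds change together, or one after the other? Take the saddle point again: at the transition state, C7-C8 is further along than C10-C5. Now follow each bond on its own: C7-C8 is half changed at 45% of the stretch of the path in which the bonds change, and C10-C5 is half changed at 68% of that stretch. The blind forecast that C7-C8 would change before C10-C5 along the path holds: along the path C7-C8 changes before C10-C5.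

How many stages does that make? The forecast that the path would run in one stage holds: along the path the bonds change in one stage.

Go on beyond the saddle point and read the same two contacts again, with the energy beside them. At 74% of the stretch of the path in which the bonds change the electronic energy at B3LYP-D3(BJ)/def2-SVP in the gas phase is 9.4 kcal/mol above the complex of the two partners, with C10-C5 at 2.11 Å (bond order 0.54), C7-C8 at 1.63 Å (0.85).

At 74% of that stretch the path is not yet at its end: the energy there lies 21.0 kcal/mol above the minimum at the product end of the path. The calculation gives a reaction energy of -11.6 kcal/mol in electronic energy between the minima at the two ends of the path at B3LYP-D3(BJ)/def2-SVP in the gas phase.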